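Two bonds have to break in `C[C:5]1(C)[C:1](c2ccc(C#N)cc2)=[CH:6][CH2:4][S:2]1(=O)=O>>C[C:5](C)=[C:1](c1ccc(C#N)cc1)[CH:6]=[CH2:4].O=[S:2]=O`: C5-S2 and C4-S2. As drawn, from left to right, this step is a cheletropic loss of sulfur dioxide from a 3-sulfolene to a diene.

Take the ring atom by atom. It has five members and runs from S2 to C5, on to C1, C6 and C4, and back to S2. S2 carries two oxygens and is bonded to two carbons. C5 carries two methyl groups and no hydrogen. C1 carries a benzene ring with a cyano group at the position opposite its link to C1. C6 carries one hydrogen, and C4 is a methylene carbon between C6 and S2. The ring double bond joins C1 and C6.

Both breaking bonds end at S2, the one atom they share. At their other ends stand two different carbons: C5 with its two methyl groups, C4 with its two hydrogens. With both bonds gone, S2 leaves with its two oxygens as sulfur dioxide. The four carbons C5, C1, C6 and C4 stay joined as a chain, and every carbon-carbon bond of the diene is already present in the ring. In the drawing C5-C1 rises to a double bond, C6-C4 rises to a double bond, and C1-C6 drops to a single bond. The benzene ring and the cyano group stay as drawn on both sides.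

The drawing ends here and the calculation takes up the path. Here the level is B3LYP-D3(BJ)/def2-SVP in the gas phase, energies are told in electronic energy and a barrier is measured from the minimum at the reactant end of the path, save where something else is named. For the bonds, the bond orders are of Wiberg's kind, in the IAO basis and the charges are IAO charges. Along the path the bonds change in one stage.

Where on the path does the transition state lie? The transition state is reached at 47% of the stretch of the path in which the bonds change.

What height does it reach? The calculation gives a 21.6 kcal/mol barrier at B3LYP-D3(BJ)/def2-SVP in the gas phase, in electronic energy, above the minimum at the reactant end of the path. Beside it stands a 35.1 kcal/mol barrier at ωB97M-V/def2-TZVP//B3LYP-D3(BJ)/def2-SVP in the gas phase, in electronic energy, above the minimum at the reactant end of the path.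

How far have the two breaking bonds come at the transition state? At the transition state the two breaking bonds stand, on average, at 57% of their change in bond order; under 40% counts as early and over 60% as late, so it is central; the per cent of the stretch measures something else, the place on the way.

Look next at S2 and its bonds to C5 and C4. 50% into the stretch of the path in which the bonds change, the electronic energy at B3LYP-D3(BJ)/def2-SVP in the gas phase stands at 21.5 kcal/mol above the minimum at the reactant end of the path; C5-S2 is 2.32 Å long (bond order 0.31), C4-S2 is 2.42 Å long (0.28).

Stay with C5, C4 and S2 at the next point of the path. 99% into that stretch the energy stands at 10.9 kcal/mol; C5-S2 is 2.74 Å long (bond order 0.08), C4-S2 is 2.95 Å long (0.04).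

The point at 99% of that stretch is not the path's end: its energy stands 8.7 kcal/mol above the minimum at the product end of the path. The calculation gives a 2.2 kcal/mol reaction energy at B3LYP-D3(BJ)/def2-SVP in the gas phase, in electronic energy, between the minima at the two ends of the path. This step's reaction energy is better taken from ωB97M-V/def2-TZVP, which on the same geometries gives +14.0 kcal/mol.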